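The reactant `CC(C)(C)/[CH:5]=[CH:9]/[O:8][CH2:3]/[CH:6]=[CH:1]\C` is an ether whose oxygen, O8, joins two unsaturated arms. On one side O8 is bonded to C9, and C9 is doubly bonded to C5, which carries a tert-butyl group. On the other side O8 is bonded to the methylene carbon C3. That carbon is attached to C6, and C6 is doubly bonded to C1, which bears a methyl group in the cis arrangement. The product `CC(C)(C)[C@@H:5]([C@@H:1](C)[CH:6]=[CH2:3])[CH:9]=[O:8]` is an aldehyde with a terminal vinyl group. Reading one drawing against the other gives the bond changes. C5-C1 forms. O8-C3 breaks. C9-O8 rises to a double bond, and so does C3-C6. C5-C9 drops to a single bond, as does C6-C1. The six reacting atoms form a ring of six atoms at the transition state, with a chair shape, and the carbons C5 and C1 become adjacent stereocentres.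

From the structures alone, the forecaster reasoned that the rearrangement would pass smoothly over a single saddle. It reasoned that the oxygen lone pair would support positive character developing on the allylic arm, so that cleavage of the carbon-oxygen bond should be the earlier event; the premise is mistaken, since that lone pair is conjugated with the C5-C9 double bond, not with the allylic arm that the oxygen is leaving. The forecaster argued that the tert-butyl group on C5 and the methyl group on C1 would further delay the closure of the new carbon-carbon bond. The saddle was expected to lie roughly midway between the two ends. The forecaster thought that the substituents at the bond-forming termini would make the reaction somewhat more demanding than in the unsubstituted parent ether, and its estimate of the barrier was chosen with that in mind.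

Two conventions are needed for following the path. For the energies, unless something else is named, an energy here is an electronic energy at B3LYP-D3(BJ)/def2-SVP in the gas phase, and a barrier is counted from the minimum at the reactant end of the path. For the bonds, by bond order is meant the Wiberg bond order in the IAO basis.

The place to begin is the reactant end, where the two quantities of interest are the separation of the termini C5 and C1 and the state of the ether linkage. In the calculation, 1% into the stretch of the path in which the bonds change, the electronic energy at B3LYP-D3(BJ)/def2-SVP in the gas phase stands at 12.2 kcal/mol above the minimum at the reactant end of the path; C5-C1 is 2.74 Å long (bond order 0.04), O8-C3 is 1.48 Å long (0.88).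

What to look at next is the top of the profile. Its height comes out as a 27.2 kcal/mol barrier in electronic energy above the minimum at the reactant end of the path at B3LYP-D3(BJ)/def2-SVP in the gas phase. A single-point evaluation on the same geometry yields a 33.0 kcal/mol barrier in electronic energy above the minimum at the reactant end of the path at ωB97M-V/def2-TZVP//B3LYP-D3(BJ)/def2-SVP in the gas phase. As to the height, the blind forecast of 30.0 kcal/mol for the barrier in electronic energy above the minimum at the reactant end of the path at B3LYP-D3(BJ)/def2-SVP in the gas phase lies 2.8 kcal/mol over the calculated value.

Where does the saddle stand among the bond changes? The blind forecast that the transition state would be central holds: judged by how far the bond changes have come, the transition state is central. Concerning the sequence of the two sigma bonds, the forecast that O8-C3 would change before C5-C1 along the path holds: along the path C5-C1 lags behind O8-C3. The forecast that the path would run in one stage holds: along the path the bonds change in one stage.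

It remains to inspect the product end, where the same two distances are to be read once again, now with the aldehyde and the vinyl group in place. At this end of the computed path, 100% into the stretch of the path in which the bonds change, the electronic energy at B3LYP-D3(BJ)/def2-SVP in the gas phase stands at 1.3 kcal/mol above the minimum at the reactant end of the path; C5-C1 is 1.68 Å long (bond order 0.89), O8-C3 is 2.55 Å long (0.02).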